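What does the barrier of this step come to, `C=[C:4](C)[CH:7](C)[OH:1].[H]/[N:6]=[CH:2]\N>>C[CH:7]=[O:1].C=[C:4](C)[CH:2](N)[NH2:6]`, and what margin do I keep on a further step of the same sort?

Start with the ring of six reacting atoms at the saddle point, which runs from O1 through H1, N6, C2 and C4 to C7 and back to O1. In this step a carbon-carbon bond forms, a hydrogen-nitrogen bond forms, a carbon-carbon bond breaks, a hydrogen-oxygen bond breaks, a carbon-oxygen single bond becomes a double bond and a carbon-nitrogen double bond becomes a single bond; the steps of its class, steps that start from two molecules, taken from a public data set and computed anew, all share this pattern of bonds between the same elements. For the class it counts which bonds change and which of them share an atom, nothing else in the molecules; no member has more than 10 non-hydrogen atoms.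

Now the two molecules as drawn. The alcohol has five carbons. Its hydroxyl group, O1 with H1, stands on C7, which also bears a methyl group and one hydrogen. C7 is joined to C4, an alkene carbon that carries a methyl group and a methylene end. The partner is formamidine: C2 bears one hydrogen and an amino group and is double-bonded to N6, and N6 bears one hydrogen. C4-C2 forms between the alkene carbon of the alcohol and the carbon of formamidine. H1-N6 forms at the nitrogen of that double bond. C7-C4 breaks, which parts the carbon skeleton of the alcohol, and O1-H1 breaks. C7-O1 rises to a double bond, and C2-N6 drops to a single bond. Two products stand at the end. One is acetaldehyde, with C7 as its aldehyde carbon. The other is a diamine: C2 now bears two amino groups, one hydrogen and C4, and N6 with H1 is one of those amino groups.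

B3LYP-D3(BJ)/def2-SVP for energies, geometries and harmonic frequencies alike, ideal gases at 298.15 K and 1 atm each; in this class two molecules meet at the saddle point, and barriers count from the separated molecules. A free energy of activation holds more than the electronic barrier: the changes in zero-point energy and thermal enthalpy, and the entropy change times minus the temperature. This step's barrier is 43.8 kcal/mol in electronic energy and 55.1 kcal/mol in free energy: a correction of +11.3 kcal/mol. At the saddle point the two partners travel and tumble as one body; the free motion that is lost shows in the entropy term, +12.5 kcal/mol by itself. Among 129 steps of this class the correction runs from +9.9 kcal/mol to +12.4 kcal/mol in four cases of five, with +11.1 kcal/mol as its median; the step told here lies inside that range. With only the electronic barrier of a further step in hand: add 11.1 kcal/mol, keep 1.3 kcal/mol as margin; at least four of five counted steps lay inside. This step's own sum, 54.9 kcal/mol, misses the computed 55.1 kcal/mol by 0.2 kcal/mol: inside the margin. On the same geometries the more reliable ωB97M-V/def2-TZVP gives this step an electronic barrier of 55.4 kcal/mol.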